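`C[C:7]#[N+:9][CH-:5][C:1](C(F)(F)F)=[CH2:8]>>C[C:7]1=[N:9][CH:5]=[C:1](C(F)(F)F)[CH2:8]1`

`C[C:7]#[N+:9][CH-:5][C:1](Oc1ccccc1)=[CH2:8]>>C[C:7]1=[N:9][CH:5]=[C:1](Oc2ccccc2)[CH2:8]1`

Taken from left to right as drawn, each of the two reactions is a 1,5-electrocyclisation of a C-vinyl nitrile ylide.

The trifluoromethyl member and the phenoxy member share one labelled chain of atoms, open on the left-hand side and ringed on the right-hand side. On the left, C7 bears a methyl group, a triple bond joins C7 to N9, N9 is bonded to C5, C5 to C1, and a double bond joins C1 to the terminal methylene carbon C8. N9 carries a formal positive charge there, and C5, with its one hydrogen, a formal negative charge. On the right stands a neutral five-membered ring of four carbons and one nitrogen. Its atoms, in order, are C7, N9, C5, C1 and C8. The new bond on the right is C7-C8, which closes that ring. C1-C8 drops to a single bond, C5-C1 rises to a double bond, and C7-N9 is drawn triple on the left and double on the right. Both formal charges are gone. The one group that is changed stands on C1: trifluoromethyl, bonded through its carbon, in the trifluoromethyl member, and phenoxy, bonded through its oxygen, in the phenoxy member. On each side that group is on C1, an atom whose bonds change, and C1 is next to C8, one end of the new bond.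

The level B3LYP-D3(BJ)/def2-SVP and the gas phase are common to the four reaction energies; a difference of 1.0 kcal/mol or less is too close to call; above that, the lower reaction energy is the more negative or less positive one; one definition serves both members: right-hand side less left-hand side, taken between the reactant and the product, each at its lowest located minimum; reactants and products keep the structures optimised at B3LYP-D3(BJ)/def2-SVP, where their harmonic frequencies are computed as well; the conditions behind a free energy are an ideal gas at 1 atm for each molecule, and 298.15 K.

The trifluoromethyl member has a reaction energy of -42.5 kcal/mol in electronic energy, the phenoxy member one of -38.9 kcal/mol: the trifluoromethyl member is lower in reaction energy by 3.6 kcal/mol.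

For the reaction energy in free energy the calculation returns -39.3 kcal/mol for the trifluoromethyl member and -34.8 kcal/mol for the phenoxy member; the two differ by 4.5 kcal/mol, with the trifluoromethyl member the lower.

On paper, the phenoxy member's reaction forwards and the trifluoromethyl member's backwards add up to an exchange, whose energy is the phenoxy member's reaction energy less the trifluoromethyl member's.

As the kind of energy changes, the trifluoromethyl member's reaction energy shifts by +3.2 kcal/mol, the phenoxy member's by +4.1 kcal/mol; that takes the difference from +3.6 kcal/mol to +4.5 kcal/mol: a change of 0.9 kcal/mol.

In this class, where 121 pairs of 108 reactions are counted, this change of the kind of energy shifts a reaction energy by 3.9 kcal/mol and the difference within a pair by 0.7 kcal/mol, median sizes; in eight pairs out of ten the difference changes by at most 1.1 kcal/mol; a lower member is named in electronic energy in 82 pairs; in free energy that member stays lower in 79, gives way in none, and the call is too close in 3; this pair was itself counted for the class.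

For a pair of the class that was not counted, the difference in electronic energy serves as the estimate in free energy, to within 1.1 kcal/mol eight times out of ten; in 79 of the 82 ranked pairs the lower member stays the same; a difference changes by 0.7 kcal/mol in the median, a reaction energy on its own shifts by 3.9 kcal/mol: at least twice as much; the 1.1 kcal/mol reflects how the differences scatter, not how accurate the harmonic treatment is.

This pair's own difference changes by 0.9 kcal/mol between the two settings, within the rule's 1.1 kcal/mol; and the trifluoromethyl member keeps the lower reaction energy from electronic energy to free energy.

How often such an estimate holds was counted on some computed cases of the class; for further cases it may hold less often.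

With the geometries unchanged, a better level, ωB97M-V/def2-TZVP, gives electronic reaction energies of -52.3 kcal/mol for the trifluoromethyl member and -47.1 kcal/mol for the phenoxy member.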